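In the azide `C[N:2]=[N+:5]=[N-:1]` a methyl group sits on N2, N5 is the central nitrogen, and N1 is the terminal nitrogen with nothing else on it. In the alkene `C1CC[C:6](C2CC2)=[CH:3]C1` C6 carries a cyclopropyl group and a ring carbon, while C3 carries one hydrogen and a ring carbon. As drawn, the step is `C[N:2]=[N+:5]=[N-:1].C1CC[C:6](C2CC2)=[CH:3]C1>>C[N:2]1[N:5]=[N:1][C@@H:3]2CCCC[C@:6]12C1CC1`. As drawn, from left to right, this step is a 1,3-dipolar cycloaddition of an azide to an alkene. Two bonds form, N2-C6 and N1-C3. N2-N5 drops to a single bond, and C6-C3 drops to a single bond. At the transition state N2, N5, N1, C3 and C6 form a ring of five atoms.

From these structures the forecaster reasoned that an azide addition to a simple alkene would be slow. It reasoned that the frontier orbital gaps would be large. It argued that the substitution would add to this. C6 would become a quaternary centre, and the cyclopropyl group and the ring methylene would have to move out of the plane against the incoming nitrogen. The forecaster concluded that the barrier should lie above that of a terminal or disubstituted alkene. For the reaction energy the forecaster reasoned that two new sigma bonds would outweigh the loss of one pi bond and of the azide's own bonding. It expected a release of energy, and it expected the nitrogen-rich fused ring and the quaternary carbon to give part of that release back.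

For all that comes next, the level is ωB97M-V/def2-TZVP//B3LYP-D3(BJ)/def2-SVP in the gas phase, the energies are given in electronic energy and a barrier is counted from the separated molecules, unless something else is named. The calculation gives a 21.1 kcal/mol barrier above the separated molecules, in electronic energy at ωB97M-V/def2-TZVP//B3LYP-D3(BJ)/def2-SVP in the gas phase. The blind forecast of 29.0 kcal/mol for the barrier in electronic energy above the separated molecules at ωB97M-V/def2-TZVP//B3LYP-D3(BJ)/def2-SVP in the gas phase proved 7.9 kcal/mol too high.

A second starting point is the complex of the two partners, the minimum at the reactant end of the path. The count from there comes out as a 25.3 kcal/mol barrier above the complex of the two partners, in electronic energy at ωB97M-V/def2-TZVP//B3LYP-D3(BJ)/def2-SVP in the gas phase. The gap between the two zeros can also be read at the level of the geometry. Counted from the complex of the two partners the barrier in electronic energy at B3LYP-D3(BJ)/def2-SVP in the gas phase is 6.1 kcal/mol higher than counted from the separated molecules. One caution: in a basis of this size each partner borrows the other's basis functions once the two are close, which lowers the complex and the transition state by a few kcal/mol against the separated molecules (basis-set superposition).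

The saddle point and the minima can also stay in place while the level changes. With the saddle point and the minima on both sides kept as optimised at B3LYP-D3(BJ)/def2-SVP, the barrier in electronic energy above the separated molecules in the gas phase comes to 14.6 kcal/mol at B3LYP-D3(BJ)/def2-SVP, 23.5 kcal/mol at B3LYP/6-31G(d), 13.8 kcal/mol at B3LYP-D3(BJ)/6-31G(d), 20.0 kcal/mol at M06-2X/6-311+G(d,p) and 21.1 kcal/mol at ωB97M-V/def2-TZVP. Each value can then be set against the level of the geometry. First, from B3LYP-D3(BJ)/def2-SVP to B3LYP/6-31G(d)//B3LYP-D3(BJ)/def2-SVP the barrier, counted from the separated molecules, rises by 8.9 kcal/mol; both barriers are in electronic energy in the gas phase. Next, from B3LYP-D3(BJ)/def2-SVP to B3LYP-D3(BJ)/6-31G(d)//B3LYP-D3(BJ)/def2-SVP the barrier, counted from the separated molecules, moves by 0.8 kcal/mol: the two values count as about the same; both barriers are in electronic energy in the gas phase. Then, from B3LYP-D3(BJ)/def2-SVP to M06-2X/6-311+G(d,p)//B3LYP-D3(BJ)/def2-SVP the barrier, counted from the separated molecules, rises by 5.4 kcal/mol; both barriers are in electronic energy in the gas phase.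

Last come two pairs of continuum media. In the first pair, going from the gas phase to a conductor-like polarizable continuum model of acetonitrile at B3LYP-D3(BJ)/def2-SVP, in electronic energy, raises the barrier, counted from the separated molecules, by 1.2 kcal/mol, and going from the gas phase to the SMD (solvation model based on density) continuum model of acetonitrile at B3LYP-D3(BJ)/def2-SVP, in electronic energy, moves the barrier, counted from the separated molecules, by 0.4 kcal/mol: the two values count as about the same. In the second pair, going from the gas phase to a conductor-like polarizable continuum model of toluene at B3LYP-D3(BJ)/def2-SVP, in electronic energy, moves the barrier, counted from the separated molecules, by 0.8 kcal/mol: the two values count as about the same, and going from the gas phase to the SMD (solvation model based on density) continuum model of toluene at B3LYP-D3(BJ)/def2-SVP, in electronic energy, moves the barrier, counted from the separated molecules, by 0.0 kcal/mol: the two values count as about the same.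

The path ends in the product. Its minima show a reaction energy that comes to -26.7 kcal/mol between the minima at the two ends of the path, in electronic energy at ωB97M-V/def2-TZVP//B3LYP-D3(BJ)/def2-SVP in the gas phase. The path also has a reaction energy that comes to -20.7 kcal/mol between the minima at the two ends of the path, in electronic energy at B3LYP-D3(BJ)/def2-SVP in the gas phase. The step has a reaction energy that comes to -30.4 kcal/mol between the separate, relaxed molecules of the two sides, in electronic energy at ωB97M-V/def2-TZVP//B3LYP-D3(BJ)/def2-SVP in the gas phase. The blind forecast of -16.0 kcal/mol for the reaction energy in electronic energy between the separate, relaxed molecules of the two sides at ωB97M-V/def2-TZVP//B3LYP-D3(BJ)/def2-SVP in the gas phase proved 14.4 kcal/mol too high.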